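`C[N+:8](=[CH2:4])[N-:3]C(=O)C(F)(F)F.COC(=O)O[CH:9]=[CH2:7]`

What has to be made and what has to be broken among C4-C9, N3-C7, C4-N8 and C9-C7 in `C[N+:8](=[CH2:4])[N-:3]C(=O)C(F)(F)F.COC(=O)O[CH:9]=[CH2:7]>>COC(=O)O[C@H:9]1[CH2:4][N:8](C)[N:3](C(=O)C(F)(F)F)[CH2:7]1`? The step drawn here, read from left to right, is a 1,3-dipolar cycloaddition of an azomethine imine to an alkene.

Two bonds form, C4-C9 and N3-C7. Each joins an atom of one molecule to an atom of the other. C4-N8 drops to a single bond, and C9-C7 drops to a single bond as well. No pair of bonded atoms comes apart.

Which atoms of the azomethine imine take part? Its reacting chain runs C4, N8, N3. C4 is a methylene carbon, double-bonded to N8, which carries the formal positive charge and a methyl group. N3 carries the formal negative charge and a trifluoroacetyl group, attached through the carbonyl carbon. The two ends of the chain, C4 and N3, take the new bonds.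

And the alkene? Methyl vinyl carbonate brings two reacting carbons, joined by their double bond. C7 is a bare methylene end. C9 bears one hydrogen and the methoxycarbonyloxy group, attached through oxygen.

What does the product hold that the reactants lack? It holds a five-membered ring of C4, N8, N3, C7 and C9, closed by the two new bonds. Both nitrogens are now formally neutral, and C9 is a stereocentre that keeps its oxygen substituent.

The geometries come from B3LYP-D3(BJ)/def2-SVP; the barriers, electronic energies in the gas phase, count from the separated molecules. The barrier of this step: 6.6 kcal/mol at B3LYP-D3(BJ)/def2-SVP; 11.6 kcal/mol at B3LYP-D3(BJ)/def2-TZVP; the move, +5.0 kcal/mol. In its class 339 steps are computed alike, median move +4.9 kcal/mol; eight of ten moves range from +3.8 kcal/mol to +6.1 kcal/mol: this step lies inside that span. Take the barrier at B3LYP-D3(BJ)/def2-SVP of a next step computed alike and add the median of its class; the barrier at B3LYP-D3(BJ)/def2-TZVP should lie within 1.2 kcal/mol of that: no fewer than eight of ten counted steps lay within the allowance. By themselves this step's two barriers differ by 5.0 kcal/mol; the sum with the median is 11.5 kcal/mol, 0.1 kcal/mol the distance left: within the allowance. This step is one of the 339 steps counted.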